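`C[CH:1]=[N+:7]=[N-:5].CC(=O)C1=CC(=O)[CH:6]=[CH:9]C1=O`

On seeing the structures, the forecaster thought of a cycloaddition in which a three-atom unit adds across the ring double bond that bears no substituent. The forecaster reasoned that C1 carries the nucleophilic character of its molecule. It reasoned that the C6 and C9 carbons, each next to a carbonyl group, should be poor in electrons. The filled orbital of the diazo compound was expected to feed the empty orbital of the quinone, and the acetyl group was expected to help that along. The forecaster concluded that the climb should sit toward the bottom of the range it thought usual for diazo compounds and activated alkenes. It expected the carbon-carbon contact to be the shorter of the two at the saddle point, since the terminal nitrogen was thought to be the weaker nucleophilic site. The forecaster pictured long partial bonds in an energy-releasing addition, and it judged that the transition state would be early.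

What has to be known before any of this can be tested? To begin with, who is who: partner A is `C[CH:1]=[N+:7]=[N-:5]`, which bears C1, N5 and N7, and partner B is `CC(=O)C1=CC(=O)[CH:6]=[CH:9]C1=O`, which bears C6 and C9. As drawn, C1-C6 forms and N5-C9 forms, so a new ring of five atoms is fused onto the six-membered ring of the quinone. In the drawn product C6-C9 drops to a single bond and C1-N7 drops to a single bond.

Where do the two new contacts stand at the saddle point? The optimised structure has a C1-C6 distance of 2.15 Å at the transition state. On this carbon-carbon contact, the forecast of 2.22 Å for C1-C6 came out 0.07 Å too long, which counts as a hit. And the nitrogen end? There the calculation finds an N5-C9 distance of 2.32 Å. The forecast of 2.60 Å for N5-C9 came out 0.28 Å too long. For scale, the path ends with a C1-C6 distance of 1.56 Å at the product end of the path and an N5-C9 distance of 1.51 Å.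

Which way do the orbitals point? In the calculation, the gap from the HOMO of partner A to the LUMO of partner B at B3LYP-D3(BJ)/def2-SVP, 1.7 eV, is smaller than the gap from the HOMO of partner B to the LUMO of partner A at B3LYP-D3(BJ)/def2-SVP, 6.2 eV. How much charge moves along with that? A definition is needed here: by bond order is meant the Wiberg bond order in the IAO basis, by charge the IAO charge, at B3LYP-D3(BJ)/def2-SVP. With it, partner A has given up 0.24 e of charge at the transition state.

How high is the climb? A convention comes before the number: unless something else is named, an energy here is an electronic energy at ωB97M-V/def2-TZVP on geometries from B3LYP-D3(BJ)/def2-SVP in the gas phase, and a barrier is counted from the separated molecules. What does it cost to bend each molecule into shape? Computed separately, the electronic distortion energy of partner B at B3LYP-D3(BJ)/def2-SVP in the gas phase, 7.0 kcal/mol, is smaller than that of partner A, 17.8 kcal/mol. Against these costs stands an electronic interaction energy of -23.8 kcal/mol between the two distorted partners at the transition state at B3LYP-D3(BJ)/def2-SVP in the gas phase. On the geometry's own level the result is a 0.9 kcal/mol barrier in electronic energy above the separated molecules at B3LYP-D3(BJ)/def2-SVP in the gas phase. The single-point energy yields a 4.1 kcal/mol barrier in electronic energy above the separated molecules at ωB97M-V/def2-TZVP//B3LYP-D3(BJ)/def2-SVP in the gas phase. As to this height, the blind forecast of 11.0 kcal/mol for the barrier in electronic energy above the separated molecules at ωB97M-V/def2-TZVP//B3LYP-D3(BJ)/def2-SVP in the gas phase came out 6.9 kcal/mol too high. The other side of the path lies at a -35.6 kcal/mol reaction energy in electronic energy between the separate, relaxed molecules of the two sides at ωB97M-V/def2-TZVP//B3LYP-D3(BJ)/def2-SVP in the gas phase.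

How far have the bonds come when the top is reached? The new bonds show a bond order of 0.38 for C1-C6 at the transition state and a bond order of 0.27 for N5-C9. Averaged, the two forming bonds have made 34% of their change in bond order on average. On the position of the saddle point along the path, the blind forecast that the transition state would be early holds: the saddle point is early.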